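Student: Which bonds change in `C[C:6]([CH3:9])=[CH:4][C-:10](C)[N+:8]#[C:3]c1ccncc1>>C[C:6](=[CH2:9])/[CH:4]=[C:10](C)\[N:8]=[CH:3]\c1ccncc1`, and what barrier does that step have?

Tutor: The bond to make is H9-C3 and the bond to break is H9-C9. The step drawn here, read from left to right, is a [1,6] shift of hydrogen from a methyl group, cis to the dipole on the far carbon of the vinyl group, to the nitrile carbon of a C-vinyl nitrile ylide, giving a 2-azatriene. Start with the reactant, which is drawn with separated formal charges: C10 carries the minus charge and N8 the plus charge. C10 bears a methyl group and is bonded to N8 and to C4. N8 has a triple bond to C3, and C3 bears a pyridine ring, attached through the ring carbon opposite the ring nitrogen. C4 bears one hydrogen and has a double bond to C6. C6 carries two methyl groups; C9 is the carbon of one of them, and H9 is one of its three hydrogens. In the product, C9-C6 rises to a double bond, C6-C4 drops to a single bond and C4-C10 rises to a double bond. The product is neutral: C9 is a terminal methylene, and C3 bears the former H9 and has a double bond to N8.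

One level throughout, B3LYP-D3(BJ)/def2-SVP, gas phase, geometries and harmonic frequencies included; in this class one molecule passes through the saddle point; each barrier is taken from the reactant at its lowest located minimum. The zero-point energy is the vibrational energy left at absolute zero; the saddle point's share less the starting point's is added to the electronic barrier. The electronic barrier of this step, 10.6 kcal/mol, becomes 8.0 kcal/mol with zero-point energy: the correction amounts to -2.6 kcal/mol. -2.2 kcal/mol is the median correction over 166 of the class's steps, and -2.5 kcal/mol to -2.0 kcal/mol holds four in five of them; the step told here lies under that range. On a further step of the class take 2.2 kcal/mol off the electronic barrier and keep a margin of 0.3 kcal/mol: that held in at least four of five counted steps. For this step the median correction gives 8.4 kcal/mol, the computed barrier 8.0 kcal/mol: a gap of 0.4 kcal/mol, outside the margin.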